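Which bonds have to be made and broken in `Cl[C:8]([CH:5]=[CH2:9])=[CH2:7].C1CC[C:4](=[S:1])CC1>>Cl[C:8]1=[CH:5][CH2:9][S:1][C:4]2(CCCCC2)[CH2:7]1`?

The step drawn here, read from left to right, is a hetero-Diels-Alder reaction of a diene with a thiocarbonyl compound.

What are the molecules? The diene `[CH2:9]=[CH:5][C:8](=[CH2:7])Cl` is a chain of four carbons in the order C7, C8, C5, C9, with double bonds at C7-C8 and C5-C9. C7 and C9 are its methylene ends, C5 carries one hydrogen and C8 carries the chlorine. The thiocarbonyl compound `[S:1]=[C:4]1CCCCC1` is cyclohexanethione: C4 is a member of the cyclohexane ring and holds S1 by a double bond. The product `ClC1=CCSC2(CCCCC2)C1` holds a six-membered ring with one sulfur atom, and a cyclohexane ring shares one carbon with it.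

Which bonds are new? C7-C4 forms between a methylene end of the diene and the thiocarbonyl carbon. C9-S1 forms between the other methylene end and the sulfur.

What is gone? No bonded pair of atoms comes apart; the double bonds are what is lost. C4-S1 drops to a single bond, as do C7-C8 and C5-C9, and C8-C5 rises to a double bond.

What surrounds the reacting atoms in the product? C4 carries S1, C7 and two methylene carbons of the cyclohexane ring. C7 stands between C4 and C8, and C9 between S1 and C5. The chlorine is on C8, a carbon of the new double bond.

All energies are electronic energies in the gas phase; both levels are run on one set of geometries, from B3LYP-D3(BJ)/def2-SVP; a reaction energy is the difference between the separate, relaxed molecules of the two sides. The reaction energy of this step is -39.9 kcal/mol at B3LYP-D3(BJ)/def2-SVP, -41.8 kcal/mol at ωB97M-V/def2-TZVP: a shift of -1.9 kcal/mol. Among the 160 steps counted for this class, the shift has its median at -3.8 kcal/mol; -5.9 kcal/mol to -1.6 kcal/mol holds eight of ten; this step, one of those counted, lies inside that span. With a further step of this class in hand, the class's rule gives that step's reaction energy at ωB97M-V/def2-TZVP as the one at B3LYP-D3(BJ)/def2-SVP less 3.8 kcal/mol, usually to within 2.2 kcal/mol, as far as that span reaches from the median; that margin is on the change of level alone; 2.2 kcal/mol of margin on a median of 3.8 kcal/mol is more than half: what carries to a further step is the direction of the shift more than its size. On this step: -39.9 kcal/mol less 3.8 kcal/mol gives -43.7 kcal/mol; the value computed at ωB97M-V/def2-TZVP is -41.8 kcal/mol, 1.9 kcal/mol away, inside the margin; without the median shift the gap is the same, 1.9 kcal/mol.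

How often such an estimate holds was counted on some computed cases of the class; for further cases it may hold less often.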